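`CN(C)C(=O)[N-:6]/[N+:4](C)=[N:2]/C.Cl[C:7]#[CH:1]`

The ring in which the bonds change has five atoms, N2, N4 and N6 from the nitrogen chain and C1 and C7 from the alkyne, in `CN(C)C(=O)[N-:6]/[N+:4](C)=[N:2]/C.Cl[C:7]#[CH:1]>>CN(C)C(=O)[N:6]1[N:4](C)[N:2](C)[CH:1]=[C:7]1Cl`. On the left stands `C/[N:2]=[N+:4](\C)[N-:6]C(=O)N(C)C`, a chain of three nitrogens. N6, at one end, carries the formal negative charge and a carbonyl group with a dimethylamino group on it. N4, in the middle, carries the formal positive charge and a methyl group. N2, at the other end, carries a methyl group and is drawn with a double bond to N4. The second molecule is `[CH:1]#[C:7]Cl`, with a triple bond between C1 and C7: C7 holds the chlorine, C1 the hydrogen.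

The step drawn here, read from left to right, is a 1,3-dipolar cycloaddition of an azimine to an alkyne.

Two bonds form, N2-C1 and N6-C7, so each end of the nitrogen chain is tied to one end of the alkyne. The drawn product is `CN(C)C(=O)[N:6]1[C:7](Cl)=[CH:1][N:2](C)[N:4]1C`, a ring of five atoms with no formal charges left. In that drawing N2-N4 drops to a single bond and C1-C7 is a double bond. The chlorine on C7 now sits next to N6, and the hydrogen on C1 next to N2.

Two things stay open from the drawing alone: the place of the transition state on the path and its height. In what comes, energies are given in electronic energy at B3LYP-D3(BJ)/def2-SVP in the gas phase, unless something else is named, and a barrier is counted from the complex of the two partners. Here the bond orders are of Wiberg's kind, in the IAO basis.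

The atoms to look at are N2 and C1, and N6 and C7. In the calculation, at 1% of the stretch of the path in which the bonds change the electronic energy at B3LYP-D3(BJ)/def2-SVP in the gas phase is 7.1 kcal/mol above the complex of the two partners, with N2-C1 at 2.51 Å (bond order 0.07), N6-C7 at 2.68 Å (0.05).

Where does the transition state lie? The transition state comes at 40% of the stretch of the path in which the bonds change. And how far have the bond changes come at that point? Judged by how far the bond changes have come at the transition state, 30% on average (under 40% early, over 60% late), the transition state is early; the per cent of the stretch says where it lies on the way, which is another measure.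

How high does the transition state stand? The calculation gives a barrier of 15.3 kcal/mol in electronic energy above the complex of the two partners at B3LYP-D3(BJ)/def2-SVP in the gas phase. Beside it stands a barrier of 19.7 kcal/mol in electronic energy above the complex of the two partners at ωB97M-V/def2-TZVP//B3LYP-D3(BJ)/def2-SVP in the gas phase. The path has a single stage.

Back to the atoms that join, N2 with C1 and N6 with C7. On the computed path, at 77% of the stretch of the path in which the bonds change the electronic energy at B3LYP-D3(BJ)/def2-SVP in the gas phase is 9.1 kcal/mol below the complex of the two partners, with N2-C1 at 1.60 Å (bond order 0.93), N6-C7 at 1.85 Å (0.70). At 77% of that stretch the path is not yet at its end: the energy there lies 37.3 kcal/mol above the minimum at the product end of the path. For the step as drawn, the calculation finds a -46.4 kcal/mol reaction energy in electronic energy between the minima at the two ends of the path at B3LYP-D3(BJ)/def2-SVP in the gas phase.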